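The first thought on seeing `C1(CCCCC1)[C@@H]1c2ccccc2CCN1C(C[N:5](CCC[CH2:7][Br:2])CC(O)(C)C)=O>>C1([C@H]2N(C(C[N+:5]3([CH2:7]CCC3)CC(C)(C)O)=O)CCc3ccccc23)CCCCC1.[Br-:2]` concerns the charges: a neutral reactant on the left, a cation and a bromide anion on the right. In kind, the step is a displacement of bromide by an amine of the same chain, which closes a ring. Two bonds change: N5-C7 forms and C7-Br2 breaks.

The forecaster reasoned that charge separation would be poorly rewarded in the gas phase. It expected a late and strongly polar transition state. The tether would also impose a cost: the nitrogen lone pair, C7 and Br2 should be unable to become collinear in a five-membered closure. The forecaster judged that this ring size would tolerate a modest bend at small cost. The branched hydroxyalkyl group and the amide-bearing methylene on N5 should add a penalty of their own, and the neighbouring carbonyl group should slightly lower the nucleophilicity of the nitrogen. Against these penalties, the forecaster argued that the tertiary hydroxyl group could reach the developing bromide and form a weak contact with it. The polarised methylene hydrogens could add some electrostatic stabilisation. The relief should be partial, since the reactant might hold internal contacts that would be lost at the saddle point. The forecaster concluded that the barrier would resemble those of simple amine and alkyl bromide reactions in the gas phase. For the geometry, the forecaster expected C7-Br2 to be stretched substantially from its normal length. It reasoned that N5-C7 would be fairly advanced at a late transition state. The ring constraint and the groups on N5 should keep that bond slightly long.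

The source of energies and geometries is a neural network potential, OrbMol v2. Counting starts at the path's first minimum, in gas-phase electronic energy. For the ring closure the computation yields a barrier of 23.8 kcal/mol. The blind forecast of 23.0 kcal/mol for the barrier came out 0.8 kcal/mol too low. The energy balance of the step is a reaction energy of -3.8 kcal/mol, from the first minimum to the last, with the products together as an ion pair. The path was followed from one initial conformer.

The bond that closes the ring comes next. The product has an N5-C7 separation of 1.54 Å at the path's product end, and the optimised transition state has N5-C7 at 2.06 Å in the transition structure. The guess of 2.03 Å for N5-C7 came out 0.03 Å too short. For the extent of bonding, the bond orders are Wiberg values, by GFN2-xTB. The transition state carries an N5-C7 bond order of 0.32 at the saddle point and a C7-Br2 bond order of 0.55. By these bond orders, the transition state lies earlier than the forecaster expected. The carbon-bromine bond remains. The reactant holds C7-Br2 at 1.95 Å at the reactant end, and the saddle point shows a C7-Br2 length of 2.48 Å in the transition state. The forecast of 2.55 Å for C7-Br2 ended up 0.07 Å too long. The potential mimics ωB97M-V in def2-TZVPD.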